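The rings of `Cc1cc(Cl)cc(N2C=Nc3c[c:5]([CH3:1])[c:8](-[c:3]4[cH:6]ccc(F)[c:10]4[OH:2])[cH:4]c3[C@@H]2C(=O)N(C)C[C@H]2CCCN2)c1`, case A, begin with a dihydroquinazoline, whose benzene ring is joined through the single bond C8-C3 to a fluorophenol ring. Its nitrogen-bearing ring also holds a chloro-methylphenyl group on nitrogen and, on the neighbouring saturated carbon, a tertiary amide whose nitrogen carries a methyl group and a pyrrolidinylmethyl chain. The rings of `Clc1cncc(Cl)c1N/[N:13]=[CH:19]/[c:21]1ccc[cH:14][c:22]1-[c:17]1[cH:11]ccc[c:20]1[CH3:16]`, case B, belong to another family: a benzene ring carrying a methyl group is joined through the single bond C17-C22 to another benzene ring, and that ring leads through a hydrazone chain to a pyridine with chlorine atoms on both sides of the carbon that holds the chain.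

In each the step is a biaryl-type turn through the plane. The likeness at the moving part lies in the pattern around the bond: each end is an aromatic carbon, and on each ring one substituent and one hydrogen flank that carbon. A methyl group serves as one of the substituents in both drawings. The difference lies in the other substituent, attached through oxygen in one drawing and through carbon in the other.

The source of both geometries and energies is OrbMol v2, which is a neural network potential. Reading case A begins with the atoms that flank the bond. Around C8-C3 of case A, C5 bears a methyl group, C4 bears a hydrogen, C10 bears a hydroxy group and C6 bears a hydrogen. Which atoms meet during the turn follows from that arrangement. In the flat form of case A C5 lines up with C6, and C4 with C10. The path can then be followed through its angles. The twist of one ring against the other of case A goes from about 60° in the form it leaves to 0° at the saddle point and to about 55° in the form it reaches, and the dihedral angle C5-C8-C3-C10 of case A measures -179° at the saddle. The contacts lie along both edges of the ring pair. On the edge where C5 of case A faces C6, the closest contact at the saddle point is H1···H6 at 1.91 Å, and where C4 of case A passes C10, the nearest approach is H4···O2 at 1.93 Å. The remaining geometry completes the description. C8-C3 of case A moves from 1.49 Å through 1.51 Å at the saddle point to 1.49 Å, and the angle C8-C3-C6 of case A moves from 121° through 122° at the saddle to 121°.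

Numbers mean gas-phase electronic energy, measured from the first minimum. The path passes through a saddle point 10.6 kcal/mol above the start for case A. Each barrier comes from one starting conformer only. End minus start of case A comes to 0.5 kcal/mol, and the two count as level. The potential mimics ωB97M-V/def2-TZVPD.

The same reading applies to the other drawing. Next to the axis of case B, C20 bears a methyl group, C11 bears a hydrogen, C21 bears an alkene or imine carbon and C14 bears a hydrogen. Going through the plane brings C20 of case B past C14 and C11 past C21. The angle between the two ring planes of case B moves from about 75° through 5° at the saddle to about 75°, and the torsion C20-C17-C22-C21 of case B measures 173° at the saddle. Where C20 of case B passes C14, H16···H14 closes to 1.91 Å in the transition state, and at the saddle point, where C11 of case B meets C21, H11···H19 is down to 2.01 Å. The angle C17-C22-C14 of case B moves from 119° through 121° at the transition state to 119°. This drawing has one further feature where the imine chain leaves the ring. A turn about C21-C19 of case B comes with the motion. The energy profile carries a 20.0 kcal/mol barrier for case B. The end minus the start of case B is 0.1 kcal/mol, too little to call one the lower. One way over the top was found in each molecule, and more may exist.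

Placed side by side, the profiles give one comparison. The barrier of case B is 9.4 kcal/mol higher than that of case A. The outer rings and chains of the drawings also part company. These are different molecules, so a gap in barrier need not come from the axis alone.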